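Start with what sits on the reacting atoms of `C=CC[N+:2](=[CH2:3])[O-:6]` and `C1C[CH:4]=[CH:8]O1`. N2 carries an allyl group and a formal positive charge. O6 is bonded to N2 and carries a formal negative charge. C3 is a methylene end, double-bonded to N2. In the five-membered ring of the second molecule, C8 bears the ring oxygen and C4 bears a ring methylene.

The step as drawn is `C=CC[N+:2](=[CH2:3])[O-:6].C1C[CH:4]=[CH:8]O1>>C=CC[N:2]1[CH2:3][C@@H:4]2CCO[C@@H:8]2[O:6]1`. As drawn, from left to right, this step is a 1,3-dipolar cycloaddition of a nitrone to an alkene.

Which bonds change? C3-C4 and O6-C8 form, closing a new ring of five atoms: N2, C3, C4, C8 and O6. C3-N2 drops to a single bond, and C4-C8 drops to a single bond.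

What should these partners do? The forecaster reasoned that O6 was the nucleophilic end of the dipole. It thought that the ring oxygen made C8 the electron-poor end of the alkene. The forecaster judged this electronic match to be good, and its barrier estimate would rest on that match. The forecaster expected the step to release energy clearly, with two new sigma bonds taking the place of a carbon-carbon pi bond and the dipole.

How high is the saddle point? As the convention for what comes, unless the sentence names something else, read every energy as electronic energy at ωB97M-V/def2-TZVP on geometries from B3LYP-D3(BJ)/def2-SVP in the gas phase and every barrier as measured from the separated molecules. The transition state computed for this step is the endo one; the exo one lies lower in energy. The calculation finds a 14.1 kcal/mol barrier above the separated molecules, in electronic energy at ωB97M-V/def2-TZVP//B3LYP-D3(BJ)/def2-SVP in the gas phase. The blind forecast of 14.0 kcal/mol for the barrier in electronic energy above the separated molecules at ωB97M-V/def2-TZVP//B3LYP-D3(BJ)/def2-SVP in the gas phase came out 0.1 kcal/mol too low, which counts as a hit.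

What becomes of that figure once the energy is no longer bare? Zero-point energy is the vibrational energy that a molecule retains at absolute zero. Including it, the saddle point has a 15.6 kcal/mol barrier above the separated molecules, in electronic energy with zero-point energy at ωB97M-V/def2-TZVP//B3LYP-D3(BJ)/def2-SVP in the gas phase. Enthalpy brings a 14.9 kcal/mol barrier above the separated molecules, in enthalpy at ωB97M-V/def2-TZVP//B3LYP-D3(BJ)/def2-SVP in the gas phase. Free energy then yields a 28.2 kcal/mol barrier above the separated molecules, in free energy (harmonic, 1 atm) at ωB97M-V/def2-TZVP//B3LYP-D3(BJ)/def2-SVP in the gas phase. The Grimme treatment of low modes gives a 28.9 kcal/mol barrier above the separated molecules, in free energy (low modes after Grimme, 1 atm) at ωB97M-V/def2-TZVP//B3LYP-D3(BJ)/def2-SVP in the gas phase. A change of standard state leads to a 26.3 kcal/mol barrier above the separated molecules, in free energy (harmonic, 1 M) at ωB97M-V/def2-TZVP//B3LYP-D3(BJ)/def2-SVP in the gas phase. That standard state with the Grimme treatment leads to a 27.0 kcal/mol barrier above the separated molecules, in free energy (low modes after Grimme, 1 M) at ωB97M-V/def2-TZVP//B3LYP-D3(BJ)/def2-SVP in the gas phase.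

From where is the climb counted? The two partners can also start from the complex that they form. From that zero, the calculation has a 19.7 kcal/mol barrier above the complex of the two partners, in electronic energy at ωB97M-V/def2-TZVP//B3LYP-D3(BJ)/def2-SVP in the gas phase. The same zero in free energy gives a 23.7 kcal/mol barrier above the complex of the two partners, in free energy (harmonic, 1 M) at ωB97M-V/def2-TZVP//B3LYP-D3(BJ)/def2-SVP in the gas phase.

How far apart do the two zeros lie? Here, counted from the complex of the two partners the barrier in electronic energy at B3LYP-D3(BJ)/def2-SVP in the gas phase is 8.1 kcal/mol higher than counted from the separated molecules. One caution: in a basis of this size each partner borrows the other's basis functions once the two are close, which lowers the complex and the transition state by a few kcal/mol against the separated molecules (basis-set superposition).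

Where does the step lead? The path has a -34.3 kcal/mol reaction energy between the minima at the two ends of the path, in electronic energy at ωB97M-V/def2-TZVP//B3LYP-D3(BJ)/def2-SVP in the gas phase. The geometry level has a -28.9 kcal/mol reaction energy between the minima at the two ends of the path, in electronic energy at B3LYP-D3(BJ)/def2-SVP in the gas phase. The separated sides have a -41.4 kcal/mol reaction energy between the separate, relaxed molecules of the two sides, in electronic energy at ωB97M-V/def2-TZVP//B3LYP-D3(BJ)/def2-SVP in the gas phase. The blind forecast of -27.0 kcal/mol for the reaction energy in electronic energy between the separate, relaxed molecules of the two sides at ωB97M-V/def2-TZVP//B3LYP-D3(BJ)/def2-SVP in the gas phase came out 14.4 kcal/mol too high.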